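What sits on the atoms that react? In `C[S:9]Cc1ccoc1` the sulfur S9 stands between a methyl group and a methylene group that leads to a furan ring. In `C=C[CH2:6][Br:1]` the carbon C6 bears Br1 and a vinyl group. The step as drawn is `C[S:9]Cc1ccoc1.C=C[CH2:6][Br:1]>>C=C[CH2:6][S@+:9](C)Cc1ccoc1.[Br-:1]`. Which bonds must change? S9-C6 forms and C6-Br1 breaks. On the right, S9 bears a positive charge and Br1 stands alone as bromide. The step drawn here, read from left to right, is a bimolecular alkylation of a sulfide by an alkyl halide to a sulfonium salt.

What could one say from these structures alone? The forecaster reasoned that the vinyl group next to C6 would lower the barrier below that of a simple primary bromide. It reasoned that bromide should leave readily. The forecaster judged that S9 would be only a moderate nucleophile. It thought the furan ring would neither help nor hinder across the methylene spacer. The forecaster reasoned that bond making and bond breaking would be tightly coupled, so that the two bonds should change together in a single stage. It expected the transition state to lie near the middle of the path.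

So what does the calculation say? Energies are given in electronic energy at B3LYP-D3(BJ)/ma-def2-SVP (with p functions on hydrogen) in a conductor-like polarizable continuum model of acetonitrile, unless something else is named, and a barrier is counted from the complex of the two partners; the geometries were optimised in that medium too. By bond order is meant the Wiberg bond order in the IAO basis, by charge the IAO charge.

How far do S9 and Br1 stand from C6? At 25% of the stretch of the path in which the bonds change the electronic energy at B3LYP-D3(BJ)/ma-def2-SVP (with p functions on hydrogen) in a conductor-like polarizable continuum model of acetonitrile is 8.6 kcal/mol above the complex of the two partners, with S9-C6 at 2.86 Å (bond order 0.11), C6-Br1 at 2.36 Å (0.64).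

And where along this stretch does the transition state lie? The transition state comes at 49% of the stretch of the path in which the bonds change. The blind forecast that the transition state would be central holds: the two forming and breaking bonds have made 47% of their change in bond order at the transition state, on average: by that measure (under 40% early, over 60% late) it is central; where it lies on the way, in per cent of the stretch, is another measure.

How high is the passage of C6 from Br1 to S9? The calculation returns a 19.3 kcal/mol barrier in electronic energy above the complex of the two partners at ωB97M-V/def2-TZVP//B3LYP-D3(BJ)/ma-def2-SVP (with p functions on hydrogen) in a conductor-like polarizable continuum model of acetonitrile. Right beside it stands an 11.4 kcal/mol barrier in electronic energy above the complex of the two partners at B3LYP-D3(BJ)/ma-def2-SVP (with p functions on hydrogen) in a conductor-like polarizable continuum model of acetonitrile. The blind forecast of 18.0 kcal/mol for the barrier in electronic energy above the complex of the two partners at B3LYP-D3(BJ)/ma-def2-SVP (with p functions on hydrogen) in a conductor-like polarizable continuum model of acetonitrile was 6.6 kcal/mol too high.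

As to the sequence, the blind forecast that the two bonds would change together along the path has the numbers leaning against it: the bond orders put the breaking of C6-Br1 ahead of the forming of S9-C6, though the lead is not wide enough on every measure for a firm call. The forecast that the path would run in one stage holds: the path has a single stage.

Past the transition state, how much remains of C6-Br1, and how short is S9-C6? At 74% of the stretch of the path in which the bonds change the electronic energy at B3LYP-D3(BJ)/ma-def2-SVP (with p functions on hydrogen) in a conductor-like polarizable continuum model of acetonitrile is 7.7 kcal/mol above the complex of the two partners, with S9-C6 at 2.28 Å (bond order 0.62), C6-Br1 at 2.90 Å (0.13).

Finished there? At 74% of that stretch the path is not yet at its end: the energy there lies 15.7 kcal/mol above the minimum at the product end of the path. The calculation gives a -8.0 kcal/mol reaction energy in electronic energy between the minima at the two ends of the path at B3LYP-D3(BJ)/ma-def2-SVP (with p functions on hydrogen) in a conductor-like polarizable continuum model of acetonitrile.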